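The forecaster thought the left-hand molecule of `[N-:9]=[N+:1]=[O:7].CC[CH:6]=[C:3](C)C>>CC[C@H:6]1[O:7][N:1]=[N:9][C:3]1(C)C` a reluctant dipole. The step drawn here, read from left to right, is a 1,3-dipolar cycloaddition of nitrous oxide to an alkene. Partner A is `[N-:9]=[N+:1]=[O:7]`, which bears N1, O7 and N9, and partner B is `CC[CH:6]=[C:3](C)C`, which bears C3 and C6.

The drawing settles which atoms are involved. O7 is the end atom of partner A that carries no formal charge, N9 is the end atom with the formal negative charge, and N1 sits between them with the formal positive charge. In partner B, C3 is bonded to two methyl groups, and C6 is bonded to an ethyl group and a hydrogen. Two bonds form: O7-C6 and N9-C3. C6-C3 drops to a single bond, and O7-N1 drops to a single bond. The ring of the product holds five atoms: O7, N1, N9, C3 and C6.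

The forecaster reasoned that nitrous oxide was very stable and weakly polarisable. It expected the frontier orbitals of the dipole to lie far from those of a simple alkene, and it reasoned that this would make activation costly. The alkyl groups on C3 and C6 should raise the occupied pi orbital of the alkene and ease the climb somewhat, but the forecaster judged that gain to be small. It settled on a barrier in the region of its numerical guess.

The forecaster expected the two forming bonds to be unequal. It reasoned that the tertiary carbon C3 would bear developing positive character. The forecaster thought that the two methyl groups would also make C3 the harder carbon to reach. It expected the contact from N9 to C3 to stay the longer one at the saddle point, and it expected O7 to stand closer to the secondary carbon C6.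

The forecaster assumed a strongly exothermic step and a dipole that was hard to deform. It pictured both new bonds as partly made at the saddle point, and it assumed that the dipole would be only partly bent there. The forecaster concluded that the transition state would sit roughly midway between the reactants and the ring.

For the calculation that now takes up these points, energies are given in electronic energy at B3LYP-D3(BJ)/def2-TZVP//B3LYP-D3(BJ)/def2-SVP in the gas phase and a barrier is counted from the separated molecules, unless something else is named. The frontier orbitals open the account. Partner A brings the HOMO of partner A at -9.4 eV at B3LYP-D3(BJ)/def2-SVP and the LUMO of partner A at -0.5 eV at B3LYP-D3(BJ)/def2-SVP. Partner B brings the HOMO of partner B at -6.3 eV at B3LYP-D3(BJ)/def2-SVP and the LUMO of partner B at 0.6 eV at B3LYP-D3(BJ)/def2-SVP. The gap from the HOMO of partner A to the LUMO of partner B at B3LYP-D3(BJ)/def2-SVP, 10.0 eV, is larger than the gap from the HOMO of partner B to the LUMO of partner A at B3LYP-D3(BJ)/def2-SVP, 5.8 eV.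

How high is the climb? The optimised saddle point carries a single imaginary frequency of 420i cm-1, and along the path the bonds change in one stage. The climb comes out as a barrier of 26.0 kcal/mol at B3LYP-D3(BJ)/def2-TZVP//B3LYP-D3(BJ)/def2-SVP in the gas phase, in electronic energy, above the separated molecules. The blind forecast of 28.0 kcal/mol for the barrier in electronic energy above the separated molecules at B3LYP-D3(BJ)/def2-TZVP//B3LYP-D3(BJ)/def2-SVP in the gas phase turned out 2.0 kcal/mol too high, which counts as a hit. The balance of the whole step is a -5.8 kcal/mol reaction energy at B3LYP-D3(BJ)/def2-TZVP//B3LYP-D3(BJ)/def2-SVP in the gas phase, in electronic energy, between the separate, relaxed molecules of the two sides.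

How far apart do the reacting atoms stand at the saddle point? On the oxygen side, the optimised structure has an O7-C6 distance of 2.13 Å at the transition state. The forecast of 2.10 Å for O7-C6 turned out 0.03 Å too short, which counts as a hit. On the nitrogen side, the computed geometry has an N9-C3 distance of 2.03 Å. The forecast of 2.30 Å for N9-C3 turned out 0.27 Å too long. The finished ring has an O7-C6 distance of 1.44 Å at the product end of the path and an N9-C3 distance of 1.49 Å.

The electronic picture of the same structure needs its own convention: charges are IAO charges and bond orders are Wiberg bond orders in the IAO basis, at B3LYP-D3(BJ)/def2-SVP. The bonds already present show an O7-N1 bond order of 1.38 at the transition state, a C6-C3 bond order of 1.44 and an N9-N1 bond order of 2.09. The new bonds show an O7-C6 bond order of 0.31 and an N9-C3 bond order of 0.41. The motion across the saddle point divides as follows in the computed vibration: O7-C6 makes up 48% of the stretching of the two forming bonds in the imaginary mode, and N9-C3 makes up 52% of the stretching of the two forming bonds in the imaginary mode. How far have the new bonds come? O7-C6 has made 33% of its change in bond order at the transition state, and N9-C3 has made 43% of its change in bond order. The two forming bonds have made 38% of their change in bond order on average, with a synchronicity of 0.87 at the transition state. The blind forecast that the transition state would be central does not hold: this is an early transition state. B3LYP-D3(BJ)/def2-TZVP puts this step's reaction energy too high: on the same geometries ωB97M-V/def2-TZVP gives -15.4 kcal/mol.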